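In `CO/[CH:6]=[CH:1]/[CH:9]=[O:4].Clc1ccc([CH:8]=[CH2:2])cc1>>CO[C@H:6]1[CH:1]=[CH:9][O:4][CH2:2][C@@H:8]1c1ccc(Cl)cc1`, C6 carries a methoxy group and is linked through C1 to C9, the aldehyde carbon, whose oxygen is O4. On the other partner, C8 carries a para-chlorophenyl ring, while C2 is a methylene end. As drawn, from left to right, this step is a hetero-Diels-Alder reaction of a heterodiene with an alkene. Two bonds form, C6-C8 and O4-C2, and a six-membered ring closes. As drawn, C1-C9 rises to a double bond, whereas C6-C1, C9-O4 and C8-C2 each drop to a single bond.

From the structures one would expect the carbonyl group to make the heterodiene seek an electron-rich alkene. The alkene should be only moderately rich, and the chloro substituent should weaken it further. The forecaster argued that the methoxy group would blunt the electrophilic character of C6. The forecaster thought that the aryl group would make C8 the less nucleophilic terminus. It reasoned that joining O4 to C2 would give the transition state less help from the aryl ring than the other orientation would.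

How high is the climb? Unless something else is named, barriers are counted from the separated molecules and given in electronic energy, in the gas phase, at ωB97M-V/def2-TZVP//B3LYP-D3(BJ)/def2-SVP. The transition state computed for this step is the exo one; the endo one lies lower in energy. The calculation gives a barrier of 28.1 kcal/mol at ωB97M-V/def2-TZVP//B3LYP-D3(BJ)/def2-SVP in the gas phase, in electronic energy, above the separated molecules. The blind forecast of 28.0 kcal/mol for the barrier in electronic energy above the separated molecules at ωB97M-V/def2-TZVP//B3LYP-D3(BJ)/def2-SVP in the gas phase came out 0.1 kcal/mol too low, which counts as a hit.

A second starting point is the complex of the two partners, and from there the saddle point stands at a barrier of 34.3 kcal/mol at ωB97M-V/def2-TZVP//B3LYP-D3(BJ)/def2-SVP in the gas phase, in electronic energy, above the complex of the two partners. Counted from the complex of the two partners the barrier in electronic energy at B3LYP-D3(BJ)/def2-SVP in the gas phase is 9.1 kcal/mol higher than counted from the separated molecules. The depth of the complex is no sharp number here: in a double-zeta basis close partners borrow each other's basis functions, and that lowers both the complex and the transition state by a few kcal/mol against the separated molecules.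

The next thing to vary is the level of theory, with the geometries left as they are. With the saddle point and the minima on both sides kept as optimised at B3LYP-D3(BJ)/def2-SVP, the barrier in electronic energy above the separated molecules in the gas phase comes to 22.3 kcal/mol at B3LYP-D3(BJ)/def2-SVP, 31.1 kcal/mol at B3LYP/6-31G(d), 21.8 kcal/mol at B3LYP-D3(BJ)/6-31G(d), 30.2 kcal/mol at ωB97X-D/def2-TZVP and 28.1 kcal/mol at ωB97M-V/def2-TZVP. From B3LYP-D3(BJ)/def2-SVP to B3LYP/6-31G(d)//B3LYP-D3(BJ)/def2-SVP the barrier, counted from the separated molecules, rises by 8.8 kcal/mol; both barriers are in electronic energy in the gas phase. From B3LYP-D3(BJ)/def2-SVP to ωB97X-D/def2-TZVP//B3LYP-D3(BJ)/def2-SVP the barrier, counted from the separated molecules, rises by 7.9 kcal/mol; both barriers are in electronic energy in the gas phase. From B3LYP-D3(BJ)/def2-SVP to B3LYP-D3(BJ)/6-31G(d)//B3LYP-D3(BJ)/def2-SVP the barrier, counted from the separated molecules, moves by 0.5 kcal/mol: the two values count as about the same; both barriers are in electronic energy in the gas phase.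

Continuum models of two solvents come last. Going from the gas phase to a conductor-like polarizable continuum model of acetonitrile at B3LYP-D3(BJ)/def2-SVP, in electronic energy, raises the barrier, counted from the separated molecules, by 2.5 kcal/mol, and going from the gas phase to the SMD (solvation model based on density) continuum model of acetonitrile at B3LYP-D3(BJ)/def2-SVP, in electronic energy, raises the barrier, counted from the separated molecules, by 2.1 kcal/mol. Going from the gas phase to a conductor-like polarizable continuum model of toluene at B3LYP-D3(BJ)/def2-SVP, in electronic energy, raises the barrier, counted from the separated molecules, by 1.4 kcal/mol, and going from the gas phase to the SMD (solvation model based on density) continuum model of toluene at B3LYP-D3(BJ)/def2-SVP, in electronic energy, raises the barrier, counted from the separated molecules, by 1.8 kcal/mol.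

That leaves the far end of the step. The forecaster expected that trading two pi bonds for two sigma bonds would release energy, but a carbon-oxygen pi bond would be given up. The aryl ring should also lose its conjugation with the alkene, and the adjacent methoxy and aryl groups should cost some energy. The forecaster concluded that the step would be clearly downhill, but that it would release less than an all-carbon cycloaddition would.

The step has a -21.9 kcal/mol reaction energy at ωB97M-V/def2-TZVP//B3LYP-D3(BJ)/def2-SVP in the gas phase, in electronic energy, between the separate, relaxed molecules of the two sides. The blind forecast of -26.0 kcal/mol for the reaction energy in electronic energy between the separate, relaxed molecules of the two sides at ωB97M-V/def2-TZVP//B3LYP-D3(BJ)/def2-SVP in the gas phase came out 4.1 kcal/mol too low. The path has a -14.2 kcal/mol reaction energy at ωB97M-V/def2-TZVP//B3LYP-D3(BJ)/def2-SVP in the gas phase, in electronic energy, between the minima at the two ends of the path. The geometry level gives a -9.0 kcal/mol reaction energy at B3LYP-D3(BJ)/def2-SVP in the gas phase, in electronic energy, between the minima at the two ends of the path.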